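`C=[C:9]1[CH-:5][CH2:1][N@@H+:4]1C`

A methyl group and a hydrogen sit on the reacting nitrogen N4, and the neighbouring carbon C9 carries an exocyclic methylene group, in `C=[C:9]1[CH-:5][CH2:1][N@@H+:4]1C>>C=[C:9]([CH:5]=[CH2:1])[NH:4]C`. Sorted by what happens to the bonds, this step stands with steps that start from one molecule, from a public data set, recomputed alike, in which likewise a carbon-nitrogen bond breaks and a carbon-carbon single bond becomes a double bond. For the class it counts which bonds change and which of them share an atom, nothing else in the molecule; no member has more than 10 non-hydrogen atoms. The reactant is a four-membered ring of N4, C1, C5 and C9, drawn with two formal charges of opposite sign. N4 carries the positive charge and has three carbon neighbours, C1, C9 and the methyl carbon, beside its hydrogen. C5 carries the negative charge and one hydrogen, and it is bonded to C1 and C9. C1 is a ring methylene group between N4 and C5. C9 bears no hydrogen; its bonds run to N4, to C5 and, doubly, to the exocyclic methylene carbon. N4 and C5 share no bond, and C1 and C9 each link them. In the step N4-C1 breaks and the ring opens. C5-C1 rises to a double bond. The product is an open chain with no formal charge: C1 is now a terminal methylene carbon, C5 bears one hydrogen and forms a vinyl group with C1 on C9, and N4 is a neutral amine nitrogen that bears a hydrogen, the methyl group and C9. Counted from the minimum at the reactant end of the path: electronic energies, gas phase, geometries from B3LYP-D3(BJ)/def2-SVP throughout. 12.1 kcal/mol at M06-2X/def2-TZVP, 11.2 kcal/mol at ωB97M-V/def2-TZVP: this step's barrier moves by -0.9 kcal/mol between the two. Among the 87 steps of its class computed alike the median move is -0.9 kcal/mol; between -1.5 kcal/mol and -0.3 kcal/mol lie eight of ten: this step lies inside that span. Add the class's median to a barrier at M06-2X/def2-TZVP: in eight of ten or more of these steps the sum lay within 0.6 kcal/mol of the barrier at ωB97M-V/def2-TZVP; on a next step of the class allow for as much. With nothing added this step's barriers at M06-2X/def2-TZVP and at ωB97M-V/def2-TZVP lie 0.9 kcal/mol apart; the class's median added gives a sum of 11.2 kcal/mol, 0.0 kcal/mol away: within the allowance. This step is itself among the 87 steps counted.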